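What has to be broken and made, bond by bond and between which labelled atoms, in the step `C[C@@:10]12C(C=O)=[C:9](C)[C@@H:5]([N:8]=[N:4]1)[N:7]=[N:2]2>>C[c:10]1c(C=O)[c:9](C)[cH:5][n:8][n:4]1.[N:7]#[N:2]`?

As drawn, from left to right, this step is a retro-Diels-Alder loss of dinitrogen from the bicyclic adduct of an azine and an alkyne.

C10-N2 and N7-C5 break, and these are the two bonds drawn as lost. The product side joins no pair of atoms that stood apart in the reactant, so no bond forms as drawn. The reactant is a bicycle with two bridgehead carbons and three bridges of two atoms each. C10 and C5 are the bridgeheads. One bridge is N2-N7, drawn double; a second is N8-N4, also drawn double; the third is a carbon-carbon double bond from C9 to the carbon bearing the aldehyde group. C10 carries a methyl group, C5 a hydrogen and C9 a second methyl group. N2 and N7 carry no substituent. Two molecules stand on the product side. N2 and N7 leave as dinitrogen, and N2-N7 rises to a triple bond. The other product is a pyridazine, with a six-membered ring holding two adjacent nitrogens. Its ring runs from C10 through the aldehyde-bearing carbon, C9, C5 and N8 to N4. Drawn with alternating bonds, C10-N4 and C5-N8 rise to double bonds and N8-N4 drops to a single bond.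

Reaction energies are differences between the separate, relaxed molecules of the two sides; the geometries come from B3LYP-D3(BJ)/def2-SVP and stay the same at both levels; electronic energies in the gas phase are used throughout. This step's reaction energy reads -56.2 kcal/mol at B3LYP-D3(BJ)/def2-SVP and -60.4 kcal/mol at B3LYP-D3(BJ)/def2-TZVP; the shift is -4.2 kcal/mol. In this class, with 44 steps counted, the shift has its median at -4.2 kcal/mol; -4.5 kcal/mol to -4.0 kcal/mol holds eight of ten; this step is among those counted and lies inside that span. On a further step of the class, the class's rule gives that step's reaction energy at B3LYP-D3(BJ)/def2-TZVP as the one at B3LYP-D3(BJ)/def2-SVP less 4.2 kcal/mol, allowing 0.3 kcal/mol, as far as that span reaches from the median; the margin is on the shift between the two levels alone, not on how accurate either level is. Worked on this step, -56.2 kcal/mol less 4.2 kcal/mol makes -60.4 kcal/mol: the value at B3LYP-D3(BJ)/def2-TZVP, to the tenth.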